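`N#C[C:6]1(C#N)[CH2:2][N:1]1c1ccco1>>N#C[C-:6](C#N)[N+:1](c1ccco1)=[CH2:2]`

`N#Cc1cccc([N:1]2[CH2:2][C:6]2(C#N)C#N)c1>>N#Cc1cccc([N+:1](=[CH2:2])[C-:6](C#N)C#N)c1`

Each of the two reactions drawn here, read from left to right, is a ring opening of an aziridine to an azomethine ylide.

The single change between the two structures is the group on N1, a 2-furyl group in the 2-furyl member and a 3-cyanophenyl group in the 3-cyanophenyl member. Each reactant is an aziridine, a saturated three-membered ring of one nitrogen and two carbons. In both members the ring atoms are N1, the methylene carbon C2 and the quaternary carbon C6, and C6 bears two cyano groups. The drawn change is the same in both members: C6-C2 breaks, and no bond forms. N1-C2 rises to a double bond, and C6 remains bonded to N1. The varied group stands on N1. That atom is bonded to both ends of the breaking bond, and it is itself one end of the bond that gains double-bond character. In the 2-furyl member, N1 is attached to the ring carbon next to the oxygen of a furan ring. In the 3-cyanophenyl member, N1 is attached to a benzene ring, and the cyano group of that ring stands meta to the attachment point. The products are azomethine ylides, drawn with a methylene group doubly bonded to a positively charged N1. The same nitrogen carries the negatively charged C6, which keeps its two cyano groups, and the varied group stays on N1 as drawn in the reactant.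

Each structure is the one optimised at B3LYP-D3(BJ)/def2-SVP, whatever the level of its energy; for either member a barrier is the height above the reactant at its lowest located minimum; electronic energy and the gas phase apply to every barrier here; which barrier is the lower is said only for gaps over 1.0 kcal/mol.

At B3LYP-D3(BJ)/def2-SVP, the 2-furyl member has a barrier of 26.7 kcal/mol and the 3-cyanophenyl member one of 25.2 kcal/mol; between the two lies a gap of 1.5 kcal/mol, the 3-cyanophenyl member being the lower.

The barriers at B3LYP-D3(BJ)/def2-TZVP are 26.8 kcal/mol for the 2-furyl member and 25.8 kcal/mol for the 3-cyanophenyl member; the gap, 1.0 kcal/mol, is too close to call.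

Between B3LYP-D3(BJ)/def2-SVP and B3LYP-D3(BJ)/def2-TZVP the two barriers move by +0.1 kcal/mol (the 2-furyl member) and +0.6 kcal/mol (the 3-cyanophenyl member); with its sign, as the 3-cyanophenyl member's barrier less the 2-furyl member's, the gap reads -1.5 kcal/mol and then -1.0 kcal/mol: a move of 0.5 kcal/mol.

Among 90 counted pairs that 50 reactions of the class form, a single barrier moves by a median of 0.6 kcal/mol, the gap of a pair by a median of 0.1 kcal/mol, signs left aside; eight of ten gaps stay within 0.1 kcal/mol; the order that is called at B3LYP-D3(BJ)/def2-SVP, in 16 pairs, stands at B3LYP-D3(BJ)/def2-TZVP in 14, is turned round in none and is too close to call in 2; this pair is among those counted.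

When a further pair of the class is taken up, the gap at B3LYP-D3(BJ)/def2-SVP carries over to B3LYP-D3(BJ)/def2-TZVP as it is, within 0.1 kcal/mol in eight cases of ten; a single barrier is another matter: its median move, 0.6 kcal/mol, is at least twice the gap's, 0.1 kcal/mol; none of these numbers says how accurate either level is.

For this pair the gap's move is 0.5 kcal/mol: beyond the 0.1 kcal/mol that covers eight cases of ten; the 3-cyanophenyl member has the lower barrier at B3LYP-D3(BJ)/def2-SVP; at B3LYP-D3(BJ)/def2-TZVP the two are too close to call.

How often such an estimate holds was counted on some computed cases of the class; for further cases it may hold less often.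

The barriers are better taken from ωB97M-V/def2-TZVP, which on the same geometries gives 34.5 kcal/mol for the 2-furyl member and 33.4 kcal/mol for the 3-cyanophenyl member.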